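In `CCC/[C:6](C)=[S+:3]/[O-:5]` the carbon C6 carries a propyl group and a methyl group and is doubly bonded to S3, and S3 carries O5. As drawn, S3 has a formal positive charge and O5 a formal negative one. In `c1cncc([C:7]#[CH:9])c1` the triple bond joins C7, which bears the pyridine ring, to C9, which bears a hydrogen.

Which end of the alkyne meets which end of the C6, S3, O5 unit? Two new bonds form on either path, and the ring that results holds five atoms: C6, S3, O5 and the two former alkyne carbons C7 and C9. On the path named substituted carbon at carbon, `CCC/[C:6](C)=[S+:3]/[O-:5].c1cncc([C:7]#[CH:9])c1>>CCC[C@:6]1(C)[S:3][O:5][CH:9]=[C:7]1c1cccnc1`, C6-C7 forms and O5-C9 forms. On the path named substituted carbon at oxygen, `CCC/[C:6](C)=[S+:3]/[O-:5].c1cncc([C:7]#[CH:9])c1>>CCC[C@@:6]1(C)[S:3][O:5][C:7](c2cccnc2)=[CH:9]1`, C6-C9 forms and O5-C7 forms. The names say what C7, the substituted carbon of the alkyne, becomes joined to. On both paths C6-S3 drops to a single bond and C7-C9 drops to a double bond.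

What might one read from these structures alone? The forecaster reasoned that C6 would be the electron-poor end of the three-atom unit and O5 its electron-rich end. It reasoned that the pyridine ring would polarise the triple bond and leave C9 as the nucleophilic end of the alkyne. It thought that the strongest orbital match would pair C6 with C9 and leave O5 for C7. It argued that a bond from C6 to the unsubstituted C9 would cost little, and that a bond to C7 would bring the two alkyl groups up against the pyridine ring. It also judged that oxygen on C7 would place the ring in conjugation with the forming double bond. The forecaster expected that the substituted carbon at oxygen path would have the lower barrier.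

Now the barriers. Unless something else is named, an energy here is an electronic energy at ωB97M-V/def2-TZVP on geometries from B3LYP-D3(BJ)/def2-SVP in the gas phase, and a barrier is counted from the separated molecules. The blind forecast that the substituted carbon at oxygen path would have the lower barrier does not hold: the barrier in electronic energy above the separated molecules at ωB97M-V/def2-TZVP//B3LYP-D3(BJ)/def2-SVP in the gas phase on the substituted carbon at oxygen path, 24.1 kcal/mol, and that on the substituted carbon at carbon path, 23.8 kcal/mol, are about the same.

What do the two transition states look like? The reacting atoms form a ring of five atoms at both of them. By bond order is meant the Wiberg bond order in the IAO basis, at B3LYP-D3(BJ)/def2-SVP. One saddle point shows 2.47 Å for C6-C7 and 1.90 Å for O5-C9 at the transition state of the substituted carbon at carbon path. C6-C7 has made 25% of its change in bond order, and O5-C9 has made 39% of its change in bond order. The other saddle point shows 2.07 Å for C6-C9 and 2.42 Å for O5-C7 at the transition state of the substituted carbon at oxygen path. C6-C9 has made 42% of its change in bond order, and O5-C7 has made 19% of its change in bond order.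

How far apart do the two barriers stand? The barrier in electronic energy above the separated molecules at ωB97M-V/def2-TZVP//B3LYP-D3(BJ)/def2-SVP in the gas phase of the substituted carbon at carbon path and that of the substituted carbon at oxygen path lie 0.3 kcal/mol apart, which counts as about the same. The substituted carbon at carbon path and the substituted carbon at oxygen path lie too close to name a winner.

What else can be said of the two saddle points? At the transition state of the substituted carbon at oxygen path, C6-C9 is further along than O5-C7. The transition state is early in both paths.

The two ring products come next. In one of them C7 is bonded to C6, and in the other C7 is bonded to O5. The reaction energy in electronic energy between the separate, relaxed molecules of the two sides at ωB97M-V/def2-TZVP//B3LYP-D3(BJ)/def2-SVP in the gas phase on the substituted carbon at carbon path, -46.4 kcal/mol, is higher than that on the substituted carbon at oxygen path, -48.8 kcal/mol.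

One more pair of barriers belongs to these same two saddle points. First comes a barrier of 12.3 kcal/mol in electronic energy above the separated molecules at B3LYP-D3(BJ)/def2-SVP in the gas phase on the substituted carbon at carbon path. Next comes a barrier of 13.3 kcal/mol in electronic energy above the separated molecules at B3LYP-D3(BJ)/def2-SVP in the gas phase on the substituted carbon at oxygen path.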